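`C[C:5]#[N+:6][N-:9]/[C:1](C)=[N:2]/c1ccncc1`

One bond has to be made here, C5-N2, and it is read off this drawing: `C[C:5]#[N+:6][N-:9]/[C:1](C)=[N:2]/c1ccncc1>>C[c:5]1[n:6][n:9][c:1](C)[n:2]1-c1ccncc1`. The step drawn here, read from left to right, is a ring closure of an N-imidoyl nitrile imine to a 4H-1,2,4-triazole. In the reactant, C5 carries a methyl group and a triple bond to N6. N6 bears a formal positive charge and is joined to N9, which bears a formal negative charge. N9 is bonded to C1, and C1 carries a methyl group of its own and a double bond to N2. N2 carries the pyridine ring, attached through the ring carbon para to the ring nitrogen. The chain C5, N6, N9, C1, N2 has five atoms, with C5 and N2 as its two ends, so C5-N2 closes a five-membered ring. Drawn with localised bonds, the product has C5-N6 as a double bond where the reactant has a triple bond. N9-C1 rises to a double bond, and C1-N2 drops to a single bond. The formal charges on N6 and N9 are gone. C5 now bears its methyl group, N6 and N2, and N2 bears C5, C1 and the pyridine ring by single bonds. The two barriers are taken from the reactant at its lowest located minimum; one level serves throughout, B3LYP-D3(BJ)/def2-SVP, for geometries and harmonic frequencies too; free energies are for an ideal gas at 1 atm, 298.15 K; in this class one molecule passes through the saddle point. To reach a free energy of activation the electronic barrier is corrected for zero-point energy, for thermal enthalpy and, through minus the temperature times its change, for entropy. For this step the calculation gives 5.5 kcal/mol in electronic energy and 6.2 kcal/mol in free energy: its correction is +0.7 kcal/mol. Taken alone the entropy term amounts to +1.8 kcal/mol; with one molecule, translation is kept and rotation nearly so, and what changes is vibration. Over 33 counted steps of the class: a median correction of +0.7 kcal/mol, +0.4 kcal/mol to +1.2 kcal/mol for four in five; this step's correction lies inside that range. With 0.7 kcal/mol added, the electronic barrier met the barrier in free energy within 0.5 kcal/mol in at least four of five counted steps; the same serves for a further step of the class. Checked on this step itself: 6.2 kcal/mol from the rule, 6.2 kcal/mol from the calculation, a distance of 0.0 kcal/mol, inside the margin.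

How often such an estimate holds was counted on some computed cases of the class; for further cases it may hold less often.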